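How high is the barrier when `O=[C:9]=[CH:7]Br` adds to `[O:3]=[CH:8]C1OCCO1` to give `O=C1O[C@H](C2OCCO2)[C@H]1Br`, and how far does that number differ from level to level?

Two bonds have to be made. C7-C8 forms between the carbon that bears the bromine and the aldehyde carbon, and C9-O3 forms between the carbon that holds the terminal oxygen and the aldehyde oxygen. Two further bonds change: C7-C9 drops to a single bond, and C8-O3 drops to a single bond. C7 keeps its bromine and its hydrogen, and C8 keeps its hydrogen and the five-membered ring with two oxygens. The drawn product has a four-membered ring of C7, C8, O3 and C9, and the terminal oxygen on C9 is now the carbonyl oxygen of that ring.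

The saddle point and the minima on both sides were optimised at B3LYP-D3(BJ)/def2-SVP, and every other level here is a single point on those geometries. How high does the saddle point stand at the geometry's own level? What reaction energy belongs to the step? And what does each further level give for these two quantities?

The level is B3LYP-D3(BJ)/def2-SVP in the gas phase and the energies are given in electronic energy, unless something else is named; a barrier is counted from the separated molecules. The calculation gives an 11.3 kcal/mol barrier in electronic energy above the separated molecules at B3LYP-D3(BJ)/def2-SVP in the gas phase. For the step as a whole, the optimised structures yield a reaction energy in electronic energy between the separate, relaxed molecules of the two sides at B3LYP-D3(BJ)/def2-SVP in the gas phase that comes to -42.1 kcal/mol.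

The next level keeps the basis set of the geometry's own level. What comes out at ωB97X-D/def2-SVP? Here the single points yield a 15.4 kcal/mol barrier in electronic energy above the separated molecules at ωB97X-D/def2-SVP//B3LYP-D3(BJ)/def2-SVP in the gas phase. For the two sides of the step they yield a reaction energy in electronic energy between the separate, relaxed molecules of the two sides at ωB97X-D/def2-SVP//B3LYP-D3(BJ)/def2-SVP in the gas phase that comes to -46.8 kcal/mol. Going from B3LYP-D3(BJ)/def2-SVP to ωB97X-D/def2-SVP//B3LYP-D3(BJ)/def2-SVP, in electronic energy in the gas phase, raises the barrier, counted from the separated molecules, by 4.1 kcal/mol.

The remaining two levels share a basis set of their own. What comes out at PBE0-D3(BJ)/def2-TZVP? Here the single points yield an 11.3 kcal/mol barrier in electronic energy above the separated molecules at PBE0-D3(BJ)/def2-TZVP//B3LYP-D3(BJ)/def2-SVP in the gas phase. The two sides of the step stand apart by a reaction energy in electronic energy between the separate, relaxed molecules of the two sides at PBE0-D3(BJ)/def2-TZVP//B3LYP-D3(BJ)/def2-SVP in the gas phase that comes to -45.1 kcal/mol. Going from B3LYP-D3(BJ)/def2-SVP to PBE0-D3(BJ)/def2-TZVP//B3LYP-D3(BJ)/def2-SVP, in electronic energy in the gas phase, moves the barrier, counted from the separated molecules, by 0.0 kcal/mol, which counts as about the same.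

And what comes out at M06-2X/def2-TZVP? The single points on the same structures yield a 17.0 kcal/mol barrier in electronic energy above the separated molecules at M06-2X/def2-TZVP//B3LYP-D3(BJ)/def2-SVP in the gas phase. For the step as a whole the computed result is a reaction energy in electronic energy between the separate, relaxed molecules of the two sides at M06-2X/def2-TZVP//B3LYP-D3(BJ)/def2-SVP in the gas phase that comes to -40.7 kcal/mol. Going from B3LYP-D3(BJ)/def2-SVP to M06-2X/def2-TZVP//B3LYP-D3(BJ)/def2-SVP, in electronic energy in the gas phase, raises the barrier, counted from the separated molecules, by 5.7 kcal/mol.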